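`N[O:7][C@@H:3]1N[NH:6][C@@H:9]1O`

Let me look at what is drawn. C3 carries the aminooxy group through O7. C9 carries a hydroxyl group. The two carbons are bonded to each other. N6 sits on C9, and the second ring nitrogen sits on C3. The reactant has a four-membered ring of two carbons and two nitrogens.

I write the reaction down: `N[O:7][C@@H:3]1N[NH:6][C@@H:9]1O>>N[O:7][C@@H:9](O)[CH:3]1N[NH:6]1`. I read the changes off it. C3-O7 breaks. C9-N6 breaks. C3-N6 forms. C9-O7 forms. The four-membered ring becomes a three-membered ring of C3 and the two nitrogens. C9 stands outside that ring with the hydroxyl group and the aminooxy group.

Here is what the forecaster expected from these structures. The forecaster reasoned that the ring nitrogen on C3 would push on C3 and loosen C3-O7. The forecaster judged the aminooxy group a reasonable leaving group. It expected N6 to swing its lone pair toward C3 across the ring. The C3 side should move first, and C3-N6 should form while C9-N6 would still be largely intact. Only then would C9 lose N6 and capture O7. That would give one saddle with two distinguishable stages, and the nitrogen migration would lead. The transition state should lie roughly midway between the two ends. It reasoned that the transition state would carry a loosened oxygen and a partly bonded nitrogen at once. The forecaster guessed a value for the barrier from that.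

Now I walk the path from the reactant end. What follows is electronic energy at B3LYP-D3(BJ)/def2-SVP in the gas phase wherever nothing else is named, with each barrier counted from the minimum at the reactant end of the path. By bond order is meant the Wiberg bond order in the IAO basis. My eye goes to C9-N6 and C3-O7. 2% into the stretch of the path in which the bonds change, the electronic energy at B3LYP-D3(BJ)/def2-SVP in the gas phase stands at 21.5 kcal/mol above the minimum at the reactant end of the path; C3-N6 is 2.10 Å long (bond order 0.04), C9-O7 is 2.51 Å long (0.04), C3-O7 is 1.40 Å long (0.95), C9-N6 is 1.81 Å long (0.82).

In what sequence do the nitrogen bonds change? The blind forecast that C3-N6 would change before C9-N6 along the path does not hold: along the path C9-N6 changes before C3-N6. C9-N6 is half changed at 34% of the stretch of the path in which the bonds change, and C3-N6 is half changed at 63% of that stretch. I turn to the oxygen bonds. C3-O7 is half changed at 55% of that stretch, and C9-O7 is half changed at 74% of that stretch. Along the path C9-O7 lags behind C3-O7.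

Into how many stages does the path divide? The blind forecast that the path would run in two stages does not hold: the path has a single stage.

Where does the transition state lie? The transition state comes at 56% of the stretch of the path in which the bonds change. The blind forecast that the transition state would be central holds: judged by how far the bond changes have come at the transition state, 49% on average (under 40% early, over 60% late), the transition state is central; the per cent of the stretch says where it lies on the way, which is another measure.

How high is that saddle? The calculation gives a barrier in electronic energy above the minimum at the reactant end of the path at ωB97M-V/def2-TZVP//B3LYP-D3(BJ)/def2-SVP in the gas phase that comes to 76.4 kcal/mol. Beside it stands a barrier in electronic energy above the minimum at the reactant end of the path at B3LYP-D3(BJ)/def2-SVP in the gas phase that comes to 69.5 kcal/mol. The blind forecast of 50.0 kcal/mol for the barrier in electronic energy above the minimum at the reactant end of the path at B3LYP-D3(BJ)/def2-SVP in the gas phase was 19.5 kcal/mol too low.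

I now watch C3-N6 and C9-O7. 98% into the stretch of the path in which the bonds change, the electronic energy at B3LYP-D3(BJ)/def2-SVP in the gas phase stands at 21.7 kcal/mol above the minimum at the reactant end of the path; C3-N6 is 1.45 Å long (bond order 0.97), C9-O7 is 1.72 Å long (0.71), C3-O7 is 2.26 Å long (0.03), C9-N6 is 2.57 Å long (0.01). At 98% of that stretch the path is not yet at its end: the energy there lies 20.7 kcal/mol above the minimum at the product end of the path. The whole step shows a reaction energy in electronic energy between the minima at the two ends of the path at B3LYP-D3(BJ)/def2-SVP in the gas phase that comes to 1.0 kcal/mol.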